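Look, to begin with, at what sits on the reacting atoms. In `CC[C:4]#[N+:7][N-:5]C` an ethyl group stands on C4 and a methyl group on N5, while N7, between them, carries no group. In `CCC[C:2]#[N:8]` a propyl group stands on C2, and N8, at the other end of the triple bond, carries none. Written out as one step, you have `CC[C:4]#[N+:7][N-:5]C.CCC[C:2]#[N:8]>>CCC[c:2]1[n:5](C)[n:7][c:4](CC)[n:8]1`.

As drawn, from left to right, this step is a 1,3-dipolar cycloaddition of a nitrile imine to a nitrile.

What does the left side hold? Two separate molecules. In the first, C4 is drawn triply bonded to N7, with a formal positive charge on N7 and a formal negative charge on N5. The second is a neutral nitrile. And the right side? One molecule, a ring of five atoms, two carbons and three nitrogens, with no formal charge on any atom. Which bonds are new? You can name two: C4-N8 forms and N5-C2 forms. Which are gone? None breaks as drawn: C4-N7 and N8-C2, both triple on the left, stand as ring bonds on the right. With N5-C2 in place, the carbon carrying the propyl group is bonded to the nitrogen carrying the methyl group.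

The two levels differ in how the energy is computed, not in the structures: the geometries are those of B3LYP-D3(BJ)/def2-SVP; by reaction energy is meant the difference between the separate, relaxed molecules of the two sides; the energies are electronic, in the gas phase. At M06-2X/def2-TZVP this step's reaction energy is -82.7 kcal/mol; at ωB97M-V/def2-TZVP it is -86.1 kcal/mol: the reaction energy shifts by -3.4 kcal/mol. Within the class, over 63 counted steps, the shift has its median at -2.6 kcal/mol; -3.4 kcal/mol to -1.9 kcal/mol holds eight of ten; this step is among those counted and lies at the lower end of that span. As to a further step of the class, its reaction energy at M06-2X/def2-TZVP less 2.6 kcal/mol stands for the one at ωB97M-V/def2-TZVP, with a margin of 0.8 kcal/mol (how far that span reaches from its median); the margin tells how well the one level can stand in for the other in this class, not how accurate either is. On this step: -82.7 kcal/mol less 2.6 kcal/mol gives -85.3 kcal/mol; at ωB97M-V/def2-TZVP the calculation gives -86.1 kcal/mol, a gap of 0.8 kcal/mol, inside the margin.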